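What happens when this ketene meets cyclobutene, and how high is its barrier?

Start with the groups on the reacting atoms, as drawn in `C[C:7](F)=[C:8]=O.C1C[CH:6]=[CH:2]1>>C[C@@:7]1(F)[C:8](=O)[C@@H:2]2CC[C@H:6]12`.

The step drawn here, read from left to right, is a [2+2] cycloaddition of a ketene with an alkene to a cyclobutanone.

The ketene carries two groups on C7, a methyl group and a fluorine, and C7 is double-bonded to C8. C8 bears no hydrogen. Its other partner is the oxygen, held by a double bond. So the two carbons of this unit have different ends, one with the methyl group and the fluorine, the other with the oxygen.

The partner is cyclobutene, a ring of four carbons. C2 and C6 are joined by the ring's double bond, each bears one hydrogen, and each has a methylene group as its neighbour in the ring. The two methylene groups are bonded to each other and complete the ring.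

Now read the changes from the labels. Two bonds form. C7-C6 forms, joining the carbon with the methyl group and the fluorine to one alkene carbon. C8-C2 forms, joining the carbon with the oxygen to the other alkene carbon. C7-C8 drops to a single bond, and C2-C6 drops to a single bond. The oxygen stays on C8 through its double bond, and all four changes belong to the same step.

What is new in the product is a four-membered ring of C7, C8, C2 and C6, which shares the C2-C6 bond with the original ring. C7 now bears the methyl group, the fluorine, C8 and C6, and C8 is the ketone carbon of the cyclobutanone. The drawing fixes the configuration at C7, C2 and C6.

Counted from the separated molecules; in this class two molecules meet at the saddle point; all at B3LYP-D3(BJ)/def2-SVP, geometries and harmonic frequencies too, as ideal gases at 298.15 K and 1 atm each.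

Added here are the changes in zero-point energy and thermal enthalpy and the entropy term, which is minus the temperature times the change in entropy.

A correction of +13.7 kcal/mol leads from 8.0 kcal/mol in electronic energy to 21.7 kcal/mol in free energy.

Two molecules become one unit at the saddle point, so free motion turns into vibration: the entropy term alone comes to +13.3 kcal/mol.

86 reactions counted for the class: a median correction of +14.1 kcal/mol, four in five between +12.9 kcal/mol and +14.9 kcal/mol; here it lies inside that range.

What to try on a further reaction of the class: add 14.1 kcal/mol, allow a margin of 1.2 kcal/mol; at least four cases in five stayed inside that.

For this reaction the sum is 22.1 kcal/mol, the computed barrier 21.7 kcal/mol: a gap of 0.4 kcal/mol, inside the margin.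

How often such an estimate holds was counted on some computed cases of the class; for further cases it may hold less often.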